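`[CH2:6]=[NH+:9][CH2-:4].COC(=O)C[C:1](C)=[CH2:7]`

C6-C7 and C4-C1 are the two bonds I have to make, and I want the drawing in front of me: `[CH2:6]=[NH+:9][CH2-:4].COC(=O)C[C:1](C)=[CH2:7]>>COC(=O)C[C@@:1]1(C)[CH2:4][NH:9][CH2:6][CH2:7]1`. The step drawn here, read from left to right, is a 1,3-dipolar cycloaddition of an azomethine ylide to an alkene.

Now I read the atoms. The left molecule is a chain of three heavy atoms: C6, N9 and C4. C6 is a methylene carbon, joined to N9 by a double bond. N9 carries one hydrogen and the positive charge. C4 is a methylene carbon with the negative charge, joined to N9 by a single bond. The right molecule has its double bond between C1 and C7. C7 is the bare methylene end. C1 holds a methyl group and a methylene carbon that leads on to the ester group.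

I match the ends by their labels. C6 meets C7, and C4 meets C1. C6-C7 forms on one side. C4-C1 forms on the other. C6-N9 drops to a single bond. C7-C1 drops to a single bond. These changes close a ring that runs C1, C4, N9, C6, C7 and back to C1. The product ring has five atoms. N9 ends up as a neutral nitrogen that keeps its hydrogen. C1 becomes a ring carbon with both of its substituents still on it. The calculation's path is the exo one, with the methyl group as reference.

Now the energies. The setting, unless another is named: electronic energy, B3LYP-D3(BJ)/def2-SVP, the gas phase, with a barrier measured from the complex of the two partners. The bond orders are of Wiberg's kind, in the IAO basis. I watch the two pairs of ends, C6 with C7 and C4 with C1: 2% into the stretch of the path in which the bonds change, the electronic energy at B3LYP-D3(BJ)/def2-SVP in the gas phase stands at 3.2 kcal/mol above the complex of the two partners; C6-C7 is 2.94 Å long (bond order 0.05), C4-C1 is 2.96 Å long (0.05).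

Do C6-C7 and C4-C1 change one after the other, or at the same time? Along the path C6-C7 and C4-C1 change together. The path has a single stage.

I turn to the top of the climb. Where does the transition state lie? The transition state is reached at 43% of the stretch of the path in which the bonds change. There I read C6-C7 and C4-C1 again: 43% into the stretch of the path in which the bonds change, the electronic energy at B3LYP-D3(BJ)/def2-SVP in the gas phase stands at 7.6 kcal/mol above the complex of the two partners; C6-C7 is 2.43 Å long (bond order 0.29), C4-C1 is 2.45 Å long (0.26).

Which of the two has come further at that point? C6-C7 and C4-C1 are about equally far along at the transition state. And how far along their change do they stand? The two forming bonds have made 28% of their change in bond order at the transition state, on average: by that measure (under 40% early, over 60% late) it is early; where it lies on the way, in per cent of the stretch, is another measure.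

How high is the climb? The calculation gives a barrier of 7.6 kcal/mol at B3LYP-D3(BJ)/def2-SVP in the gas phase, in electronic energy, above the complex of the two partners. Beside that I put a barrier of 8.7 kcal/mol at ωB97M-V/def2-TZVP//B3LYP-D3(BJ)/def2-SVP in the gas phase, in electronic energy, above the complex of the two partners.

From the point at 43% of the stretch of the path in which the bonds change, the energy has 61.3 kcal/mol yet to fall to the minimum at the product end of the path. For the whole step I get a -53.7 kcal/mol reaction energy at B3LYP-D3(BJ)/def2-SVP in the gas phase, in electronic energy, between the minima at the two ends of the path. For steps of this kind the more reliable ωB97M-V/def2-TZVP puts the reaction energy about 9 kcal/mol lower than B3LYP-D3(BJ)/def2-SVP does, which would make it about -63 kcal/mol for this step.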